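`C[C@]1(S(C)(=O)=O)C[C@H:4]2[CH:5]=[N:9][C@@H:1]1[N:6]=[N:8]2>>C[C@]1(S(C)(=O)=O)C[CH:4]=[CH:5][N:9]=[CH:1]1.[N:8]#[N:6]`

`CC(=O)[C@@]1(C)C[C@H:4]2[CH:5]=[N:9][C@@H:1]1[N:6]=[N:8]2>>CC(=O)[C@@]1(C)C[CH:4]=[CH:5][N:9]=[CH:1]1.[N:8]#[N:6]`

Read from left to right, both reactions drawn here are of one class: each is a retro-Diels-Alder loss of dinitrogen from the bridged adduct of an azine and an alkene or allene.

One group separates the two structures: the methylsulfonyl member carries a methylsulfonyl group on a ring carbon, and the acetyl member carries an acetyl group on that same carbon. Everything else in the drawing is shared. Each starting molecule is a bicycle: a six-membered ring of five carbons and one nitrogen, spanned by a bridge of two nitrogens. The bridge runs from C1 to C4, the two bridgehead carbons, with N6 on C1, N8 on C4 and a double bond between N6 and N8. Between the same bridgeheads lies the double bond N9-C5, with N9 on C1 and C5 on C4. In both reactions C4-N8 and N6-C1 break, and no bond forms between atoms that were apart. C4-C5 rises to a double bond, C1-N9 rises to a double bond, N6-N8 rises to a triple bond, and N9-C5 drops to a single bond. The varied group stands on a carbon bonded to C1, next to a reacting atom; that carbon also holds a methyl group and a methylene that leads to C4, and it keeps all four of its bonds. The products are dinitrogen and a dihydropyridine, a six-membered ring with the methyl group and the varied group still on one carbon.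

The kind of energy and the level stay the same throughout: electronic energy, at B3LYP-D3(BJ)/def2-SVP; at 1.0 kcal/mol or less a gap counts as too close to call; either member's barrier starts from the reactant at its lowest located minimum; the energies in both media rest on the geometries optimised in the gas phase. The methylsulfonyl member comes to a barrier of 6.9 kcal/mol in the gas phase, the acetyl member to one of 7.9 kcal/mol: the two lie 1.0 kcal/mol apart, too close to call. In a conductor-like polarizable continuum model of toluene the barrier is 7.7 kcal/mol for the methylsulfonyl member and 8.9 kcal/mol for the acetyl member, a gap of 1.2 kcal/mol with the methylsulfonyl member as the lower. The barriers move by +0.8 kcal/mol for the methylsulfonyl member and by +1.0 kcal/mol for the acetyl member between the gas phase and the conductor-like model of toluene; with its sign, as the acetyl member's barrier less the methylsulfonyl member's, the gap reads +1.0 kcal/mol and then +1.2 kcal/mol: a move of 0.2 kcal/mol. With 416 pairs of 385 reactions of this class counted, the same change of medium moves a barrier by 1.0 kcal/mol in the median and a pair's gap by 0.1 kcal/mol, sizes without sign; eight of ten gaps move by 0.2 kcal/mol or less; of the 71 pairs with a called gap in the gas phase the order is the same in the conductor-like model of toluene for 58, the other way round for none and too close to call for 13; the class's count takes in this pair too. Where a further pair of the class comes in, take the gap in the gas phase as the estimate of the gap in the conductor-like model of toluene, usually to within 0.2 kcal/mol; against a gap's 0.1 kcal/mol, a barrier's own median move is 1.0 kcal/mol: twice as much or more; the 0.2 kcal/mol comes from the spread of the gaps' moves and says nothing of the error of the continuum model. This pair's own move of the gap, 0.2 kcal/mol, lies within the 0.2 kcal/mol that covers eight cases of ten; the order of the two is too close to call in the gas phase and called in the conductor-like model of toluene, with the methylsulfonyl member the lower.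

How often such an estimate holds was counted on some computed cases of the class; for further cases it may hold less often.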